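Student: How do I think through `FC(n1c(=O)n(-c2[c:4]c(ccc2Cl)N(C(=O)Nc2ccccc2)C[CH:2]=[CH2:7])nc1C)F>>FC(n1c(n(nc1C)-c1[c:4]2c(N(C(=O)Nc3ccccc3)C[CH:2][CH2:7]2)ccc1Cl)=O)F`, and how high is its barrier?

Tutor: Begin with the neighbours of the reacting atoms. C4 belongs to the six-membered carbon ring that also bears the chlorine. C4 carries no hydrogen, and the drawing places the unpaired electron there. On one side of C4 stands the ring carbon bonded to a nitrogen of the five-membered ring, which carries the methyl and difluoromethyl groups. On the other side stands the ring carbon bonded to the nitrogen of a phenylurea unit. That same nitrogen carries the allyl group: a methylene carbon joined to C2, which is double-bonded to the terminal methylene carbon C7.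

In kind, the step is an attack of an aryl radical on an allyl group that makes a six-membered ring.

Now compare the two sides of the drawing. C7-C4 forms, and C7-C2 becomes single. In the product, the unpaired electron stands on C2.

How close are C7 and C4 at the transition state, and how much has the allyl double bond changed there? The transition state has C7-C4 measuring 2.39 Å in the transition structure and C7-C2 at 1.34 Å at the saddle. For comparison, the calculation yields C7-C2 of length 1.32 Å in the path's first minimum, C7-C2 at 1.49 Å at the product end and C7-C4 at 1.51 Å at the path's end.

So how large is the barrier, and where does the step come out? For the energies, gas-phase free energy (298 K, 1 atm, Grimme's treatment of low modes) is meant, counted from the minimum at the start of the path. Behind both geometries and energies stands the neural network potential OrbMol v2. The calculation finds a barrier of 2.3 kcal/mol. For the step as a whole, it gives a reaction energy of -40.8 kcal/mol between the path's two minima. The barrier rests on a single initial conformer. The potential mimics ωB97M-V in def2-TZVPD.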